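The bonds that have to be made and broken are named here by the atom labels of the drawn step, `C=CC[N+:1](=[CH2:6])[O-:9].COC(=O)[CH:7]=[CH2:8]>>C=CC[N:1]1[CH2:6][CH2:8][C@@H:7](C(=O)OC)[O:9]1`. The step drawn here, read from left to right, is a 1,3-dipolar cycloaddition of a nitrone to an alkene. Two bonds form, C6-C8 and O9-C7, and each joins one reactant to the other. No bond is drawn as broken outright: C6-N1 drops to a single bond, and C8-C7 drops to a single bond. The left side holds two molecules. One of them, `C=CC[N+:1](=[CH2:6])[O-:9]`, is the nitrone. Its N1 bears an allyl group and a formal positive charge, its O9 bears a formal negative charge, and its C6 is a methylene end. The other, `[CH2:8]=[CH:7]C(=O)OC`, is methyl acrylate. Its C8 is the unsubstituted methylene end of the alkene, and its C7 carries the methyl ester group. The right side holds one molecule, `C=CC[N:1]1[CH2:6][CH2:8][C@@H:7](C(=O)OC)[O:9]1`, an isoxazolidine: a ring of five atoms, in the order N1, C6, C8, C7, O9. The drawing of this product shows no formal charge on N1 or O9. The new C6-C8 bond links the two methylene ends. The new O9-C7 bond places the nitrone's oxygen on the carbon that holds the ester group. C7 is a stereocentre in the product, drawn with one configuration. The two reaction energies told here are taken between the separate, relaxed molecules of the two sides, as the product side's energy less the reactant side's; in this class two molecules become one; everything here is at B3LYP-D3(BJ)/def2-SVP in the gas phase, the geometries and harmonic frequencies too; each species counts as an ideal gas at 1 atm, 298.15 K. This step's reaction energy is -30.6 kcal/mol in electronic energy and -13.4 kcal/mol in free energy: a correction of +17.2 kcal/mol. +13.9 kcal/mol is the entropy term by itself: two freely moving molecules have become one, which trades translation and rotation for vibration; the rest of the correction, +3.3 kcal/mol, is zero-point energy and thermal enthalpy. Whatever the class, over 22,021 computed steps in which two molecules become one, the largest with 28 non-hydrogen atoms, around a median of +18.1 kcal/mol, four in five of the corrections lie from +16.1 kcal/mol to +19.7 kcal/mol; for a similar step of a class not counted here: add 18.1 kcal/mol to its electronic reaction energy; margin 2.0 kcal/mol. The margin is too narrow for some kinds of joining, though, whose correction is only about 15 kcal/mol. In this one class 493 steps are counted: median correction +17.5 kcal/mol, four fifths of them between +16.6 kcal/mol and +18.5 kcal/mol; the step told here stands inside that range. Knowing the class sharpens the estimate: add 17.5 kcal/mol to the electronic reaction energy of a further step to reach the one in free energy, margin 1.0 kcal/mol, that range's farthest reach from its median; both margins are on the correction between the two kinds of energy, neither on the level's own error. This step by the coarser rule: -12.5 kcal/mol, against -13.4 kcal/mol from the calculation, a gap of 0.9 kcal/mol, inside that rule's margin of 2.0 kcal/mol. Worked with the class's median, -30.6 kcal/mol plus 17.5 kcal/mol comes to -13.1 kcal/mol, 0.3 kcal/mol from the computed -13.4 kcal/mol, inside the class's margin of 1.0 kcal/mol; on this step the class's rule is the closer of the two.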